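`O=C(C(F)(F)F)[C@H:1]1[CH:5]=[CH:3][CH2:4][S:2]1(=O)=O`

Bonds to account for: C1-S2 and C4-S2 break, both at the one sulfur, in `O=C(C(F)(F)F)[C@H:1]1[CH:5]=[CH:3][CH2:4][S:2]1(=O)=O>>O=C(C(F)(F)F)/[CH:1]=[CH:5]/[CH:3]=[CH2:4].O=[S:2]=O`. As drawn, from left to right, this step is a cheletropic loss of sulfur dioxide from a 3-sulfolene to a diene. Left side, one molecule: a five-membered ring of one sulfur atom and four carbons, a cyclic sulfone with a ketone side chain. Reading round from sulfur: S2, C1, C5, C3, C4, back to S2. S2 carries two oxygens, each doubly bonded. C1 is a stereocentre with one hydrogen and a carbonyl group, and the carbon of that carbonyl bears a trifluoromethyl group. C4 is a methylene, while C5 and C3 carry one hydrogen each and share the ring's double bond. Right side, two molecules: sulfur dioxide, which is S2 with its two oxygens, and an open-chain trifluoromethyl ketone whose carbonyl carbon is bonded to the chain C1, C5, C3, C4, with a methylene end at C4. No two atoms that are unbonded on the left become bonded on the right. C1-C5 rises to a double bond, drawn trans, with the carbonyl carbon and C3 on opposite sides. C3-C4 rises to a double bond. C5-C3 drops to a single bond. The stereocentre at C1 is gone on the product side. The energies are electronic, in the gas phase; reaction energies are differences between the separate, relaxed molecules of the two sides; one set of geometries, optimised at B3LYP-D3(BJ)/def2-SVP, serves both levels. From B3LYP-D3(BJ)/def2-SVP to ωB97M-V/def2-TZVP this step's reaction energy goes from -0.9 kcal/mol to 8.6 kcal/mol: the reaction energy shifts by +9.5 kcal/mol; the two levels give the reaction energy opposite signs. Among the 493 steps counted for this class, the shift has a median of +8.8 kcal/mol, eight of ten from +7.6 kcal/mol to +10.1 kcal/mol; this step is among those counted and lies inside that span. For a further step of this class, its reaction energy at B3LYP-D3(BJ)/def2-SVP plus 8.8 kcal/mol stands for the one at ωB97M-V/def2-TZVP; the margin is 1.3 kcal/mol, that span's farthest reach from its median; the margin is on the shift between the two levels alone, not on how accurate either level is. Worked on this step, -0.9 kcal/mol plus 8.8 kcal/mol makes 7.9 kcal/mol; the calculation at ωB97M-V/def2-TZVP has 8.6 kcal/mol; the difference, 0.7 kcal/mol, is inside the margin.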